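`CN(C)C(=O)C[C@:3]1([N:9](C)C)[N:1]=[N:8]1`

Two bonds have to break here, C3-N1 and C3-N8, and I write the step down to see them: `CN(C)C(=O)C[C@:3]1([N:9](C)C)[N:1]=[N:8]1>>CN(C)C(=O)C[C:3][N:9](C)C.[N:1]#[N:8]`. No new link has to form between atoms that were apart. I take the reactant on its own: `CN(C)C(=O)C[C:3]1([N:9](C)C)[N:1]=[N:8]1`. It holds a three-membered ring of one carbon and two nitrogens. The ring carbon is C3. N1 and N8 are the two ring nitrogens, and they are joined by a double bond. C3 has two more substituents. One is N9, the nitrogen of a dimethylamino group. The other is a methylene that connects C3 to the dimethylamide group.

Now the right-hand side. One product is `[N:1]#[N:8]`, in which N1 and N8 share a triple bond and have no other partner. The other is `C[N:9](C)[C:3]CC(=O)N(C)C`, in which C3 keeps N9 and the methylene. I count the neighbours of C3: four on the left, two on the right. The dimethylamide group stands unchanged on both sides. Its bonds are not among those I have to break. The step drawn here, read from left to right, is a loss of dinitrogen from a diazirine to a carbene. So I am tracking one carbon, C3, as it parts from both ring nitrogens, and N1 and N8 as they leave as one molecule.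

I need my terms in place before I need numbers. What follows is electronic energy at B3LYP-D3(BJ)/def2-SVP in the gas phase wherever nothing else is named, with each barrier counted from the minimum at the reactant end of the path. Bond orders are Wiberg bond orders in the IAO basis.

I walk the path from the reactant end now, with my eye on C3. Where does the transition state lie? The transition state comes at 21% of the stretch of the path in which the bonds change. I go to C3-N1 and C3-N8 at this point. 21% into the stretch of the path in which the bonds change, the electronic energy at B3LYP-D3(BJ)/def2-SVP in the gas phase stands at 16.1 kcal/mol above the minimum at the reactant end of the path; C3-N1 is 1.97 Å long (bond order 0.52), C3-N8 is 1.64 Å long (0.78). How high is the barrier, then? The calculation gives a barrier in electronic energy above the minimum at the reactant end of the path at B3LYP-D3(BJ)/def2-SVP in the gas phase that comes to 16.1 kcal/mol. Beside it stands a barrier in electronic energy above the minimum at the reactant end of the path at ωB97M-V/def2-TZVP//B3LYP-D3(BJ)/def2-SVP in the gas phase that comes to 19.2 kcal/mol. How far have the bond changes come at the transition state? Judged by how far the bond changes have come at the transition state, 30% on average (under 40% early, over 60% late), the transition state is early; the per cent of the stretch says where it lies on the way, which is another measure. The path has a single stage.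

I stay with C3 and its two ring nitrogens. Further along the stretch, how long are C3-N1 and C3-N8? 98% into the stretch of the path in which the bonds change, the electronic energy at B3LYP-D3(BJ)/def2-SVP in the gas phase stands at 13.8 kcal/mol below the minimum at the reactant end of the path; C3-N1 is 2.83 Å long (bond order 0.04), C3-N8 is 2.59 Å long (0.06). The point at 98% of that stretch is not the path's end: its energy stands 5.6 kcal/mol above the minimum at the product end of the path. The step carries a -19.4 kcal/mol reaction energy in electronic energy between the minima at the two ends of the path at B3LYP-D3(BJ)/def2-SVP in the gas phase.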